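The forecaster could see the structures and the bonds that change, and it could see no number of the calculation.

The drawing is this: `CN1CCN(CC1)c1cccc2nc(cn21)C[N:5](CC(C)C)[C@H]1CCCc2c1nccc2.C=C[CH2:8][Br:6]>>C=C[CH2:8][N@@+:5](Cc1cn2c(N3CCN(C)CC3)cccc2n1)(CC(C)C)[C@H]1CCCc2cccnc21.[Br-:6]`. In it N5-C8 forms and C8-Br6 breaks. In the substrate N5 is a neutral nitrogen bearing three carbon groups. In the allyl bromide C8 carries Br6. On the product side N5 bears four carbon groups and a positive charge, and Br6 stands alone as bromide.

The change drawn is an SN2 attack on an alkyl halide by a tertiary amine.

What should the barrier be? The forecaster reasoned that two neutral molecules give an ion pair here. It argued that only electrostatic attraction would pay for separating the charges. It expected the allyl group to help, because the neighbouring vinyl group should stabilise a nearly planar C8. It expected bromide to be a good leaving group. Forming a fourth bond at N5 should cost energy. The forecaster thought the large substrate could offset part of that cost. It reasoned that bringing two molecules together would add a free-energy penalty on top of the electronic barrier.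

How long should the two changing bonds be at the transition state? The forecaster reasoned that separating the charges would demand a stretched C8-Br6. It expected the cost at N5 to keep N5-C8 longer than in the product.

Now the height.

OrbMol v2 (a neural network potential) gave both energies and geometries.

The measure is gas-phase free energy (low modes treated after Grimme, 1 atm and 298 K), from the isolated molecules, where nothing else is named. The calculation arrives at a barrier of 40.1 kcal/mol. The blind forecast of 31.0 kcal/mol for the barrier turned out 9.1 kcal/mol too low. The barrier belongs to a single starting conformer.

What does the saddle point look like? The computed structure has N5-C8-Br6 at 159° at the saddle point.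

How are charge and bonding shared there? The charges and the Wiberg bond orders are from GFN2-xTB. The substrate has given up charge at the saddle point, and the allyl bromide has taken up charge at the transition state. The two changing bonds show an N5-C8 bond order of 0.34 in the transition state and a C8-Br6 bond order of 0.43.

That leaves the lengths. Computed geometries place N5-C8 at 1.53 Å in the path's last minimum and N5-C8 at 2.08 Å in the transition structure. The guess of 2.08 Å for N5-C8 turned out right to the printed digit.

And the bond to bromine? Here the computation shows a C8-Br6 separation of 1.96 Å at the reactant end and C8-Br6 at 2.57 Å at the saddle. The guess of 2.55 Å for C8-Br6 came out 0.02 Å too short. The potential aims to copy ωB97M-V/def2-TZVPD.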